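`C[C:10]1=[C:5](C(F)(F)F)[C@@:11]2(Cl)[C:1](=O)[O:2][C@@H:6]1[CH:4]=[CH:8]2`

The bonds that have to break are C11-C1 and C6-O2, in `C[C:10]1=[C:5](C(F)(F)F)[C@@:11]2(Cl)[C:1](=O)[O:2][C@@H:6]1[CH:4]=[CH:8]2>>O=[C:1]=[O:2].C[c:10]1[cH:6][cH:4][cH:8][c:11](Cl)[c:5]1C(F)(F)F`.

The step drawn here, read from left to right, is a retro-Diels-Alder loss of carbon dioxide from the bicyclic adduct of a 2-pyrone and an alkyne.

Which atoms does the bicycle lose? It loses C1 and O2, the bridge of the reactant that holds the carbonyl group. C1 is bonded to C11 and to O2 and carries a doubly bonded oxygen, and O2 links C1 to C6. With C11-C1 and C6-O2 gone, these atoms make up the carbon dioxide on the product side, where C1-O2 rises to a double bond.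

Which atoms stand at the two broken ends? C11 is a bridgehead that carries chlorine and is bonded to C5 and C8 besides C1. C6 is the other bridgehead, carrying hydrogen and bonded to C4 and C10 besides O2.

What joins the bridgeheads in the rest of the reactant? Two bridges of two carbons do. In one, C5 bears the trifluoromethyl group, C10 bears the methyl group, and C5-C10 is a double bond. In the other, C8-C4 is a double bond, with one hydrogen on each carbon.

What do these carbons become? C11, C5, C10, C6, C4 and C8 make up the benzene ring of the second product. C11-C8, C11-C5, C4-C6 and C6-C10, single in the reactant, gain double-bond character in that ring. No new pair of atoms becomes bonded. The ring carries chlorine, trifluoromethyl and methyl on three neighbouring carbons, the trifluoromethyl group in the middle, and hydrogen on the other three.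

Both levels are run on one set of geometries, from B3LYP-D3(BJ)/def2-SVP; each reaction energy is taken between the separate, relaxed molecules of the two sides; electronic energies in the gas phase are used throughout.

For this step the calculation gives a reaction energy of -48.5 kcal/mol at B3LYP-D3(BJ)/def2-SVP and of -45.0 kcal/mol at ωB97M-V/def2-TZVP: the reaction energy shifts by +3.5 kcal/mol.

For this class (367 counted steps), shifts run from +3.0 kcal/mol to +4.4 kcal/mol in eight cases of ten, with a median of +3.6 kcal/mol; among those counted, this step lies inside that span.

On a further step of the class, add 3.6 kcal/mol to the value at B3LYP-D3(BJ)/def2-SVP, and the result estimates that step's reaction energy at ωB97M-V/def2-TZVP, usually to within 0.8 kcal/mol (how far that span reaches from its median); that margin is on the change of level alone.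

Applied to this step, the rule turns -48.5 kcal/mol into -44.9 kcal/mol (plus 3.6 kcal/mol); the value computed at ωB97M-V/def2-TZVP is -45.0 kcal/mol; the two values lie 0.1 kcal/mol apart, inside the margin.

How often such an estimate holds was counted on some computed cases of the class; for further cases it may hold less often.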